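What happens to the bonds in `c1cncc([C:1](COC/[CH:9]=[CH:6]/[CH:8]=[CH2:3])=[CH2:4])c1>>c1cncc([C@@:1]23COC[C@H:9]2[CH:6]=[CH:8][CH2:3][CH2:4]3)c1`, and how far does its barrier move between two kinds of calculation?

The bonds to be made are C3-C4 and C9-C1, and the list of bonds to break is empty. The step drawn here, read from left to right, is an intramolecular Diels-Alder reaction.

Take the reactant as drawn. It is one molecule, and all the reacting atoms belong to it. C1 is an alkene carbon with a double bond to the methylene end C4. C1 also bears two groups: a pyridine ring, joined through the ring carbon two atoms away from the nitrogen, and a methylene that starts the tether. The tether runs from that methylene through an ether oxygen and a further methylene to C9. C9 carries one hydrogen and has a double bond to C6. C6 is joined by a single bond to C8, and C8 has a double bond to the methylene end C3. C6 and C8 each carry one hydrogen. So the diene runs C9, C6, C8, C3, and a three-atom tether links it to the alkene.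

Now the changes. C3-C4 forms between the two methylene ends, and C9-C1 forms between the two tethered ends. C8-C6 rises to a double bond. C3-C8 drops to a single bond, C6-C9 drops to a single bond, and C4-C1 drops to a single bond.

The product has two new rings that share the new C9-C1 bond: a six-membered carbon ring of C1, C9, C6, C8, C3 and C4, and a five-membered ring holding the oxygen, made of C1, C9 and the tether. C1 now bears four carbon neighbours, the pyridine ring among them, and C9 bears its hydrogen and three carbons.

Barriers from the reactant at its lowest located minimum, in electronic energy, in the gas phase, on geometries optimised at B3LYP-D3(BJ)/def2-SVP. 19.7 kcal/mol at B3LYP-D3(BJ)/def2-SVP, 22.7 kcal/mol at B3LYP-D3(BJ)/def2-TZVP: this step's barrier moves by +3.0 kcal/mol between the two. Its class, 329 steps computed alike, has a median of +2.9 kcal/mol for that change, with eight of ten from +1.6 kcal/mol to +4.2 kcal/mol: this step lies inside that span. What to allow for on a next step of this class computed alike: 1.3 kcal/mol around the barrier at B3LYP-D3(BJ)/def2-SVP with the class's median added, as in eight of ten or more of these steps. On this step itself 19.7 kcal/mol with the median added gives 22.6 kcal/mol, 0.1 kcal/mol from the 22.7 kcal/mol at B3LYP-D3(BJ)/def2-TZVP: within that allowance.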